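A: Begin at the reactant end, with every bond still as drawn. The reactant is `N/[CH:7]=[C:1](/O)C[C:5](=O)[NH2:2]`. C7 carries an amino group and is doubly bonded to C1. C1 bears a hydroxyl group and a methylene group, and that methylene leads on to C5, the carbonyl carbon of a primary amide whose nitrogen is N2.

B: And the product end?

A: The product is `N[CH:7]([C@:1]1(O)C[C:5]1=O)[NH2:2]`. C1, the methylene carbon and C5 now make a three-membered ring. C5 keeps its carbonyl oxygen, C1 keeps its hydroxyl group, and C7 carries two amino groups.

B: Then list the changes by label.

A: C5-C1 forms, which closes the small ring. N2-C7 forms, which gives C7 its second nitrogen. C5-N2 breaks, and the amide nitrogen leaves the carbonyl carbon. The bond C1-C7 drops to a single bond.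

B: The reacting atoms are C1, C7, N2 and C5, and they make a ring of four atoms at the transition state. The amino group passes from C5 to C7, and C5 takes hold of C1. What is open?

A: Three things. Where on the path does the transition state lie? How high is it? And does the ring closure at C5 come ahead of the loss of the nitrogen from C5, or the other way round?

B: Say what the figures mean, then give them.

A: For the bonds, charges are IAO charges and bond orders are Wiberg bond orders in the IAO basis. For the energies, what follows is electronic energy at B3LYP-D3(BJ)/def2-SVP in the gas phase wherever nothing else is named, with each barrier counted from the minimum at the reactant end of the path.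

B: Then go to the top of the path. How close does C5 stand to C1 there, and does N2 still hold on to C5?

A: In the calculation, 50% into the stretch of the path in which the bonds change, the electronic energy at B3LYP-D3(BJ)/def2-SVP in the gas phase stands at 80.3 kcal/mol above the minimum at the reactant end of the path; C5-C1 is 1.64 Å long (bond order 0.65), N2-C7 is 2.00 Å long (0.43), C5-N2 is 1.53 Å long (0.81).

B: Is that point the transition state itself?

A: Yes, the transition state comes at 50% of the stretch of the path in which the bonds change.

B: How high is the barrier, then?

A: The calculation gives an 80.3 kcal/mol barrier in electronic energy above the minimum at the reactant end of the path at B3LYP-D3(BJ)/def2-SVP in the gas phase. A second calculation gives an 81.1 kcal/mol barrier in electronic energy above the minimum at the reactant end of the path at ωB97M-V/def2-TZVP//B3LYP-D3(BJ)/def2-SVP in the gas phase.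

B: Now the sequence at C5, which gets one partner and gives up another.

A: As for those two bonds, along the path C5-C1 changes before C5-N2.

B: What remains is the far end of the stretch. Look there at the distance between C5 and N2, at the bond that N2 has made to C7, and at where the energy stands.

A: In the calculation, 99% into the stretch of the path in which the bonds change, the electronic energy at B3LYP-D3(BJ)/def2-SVP in the gas phase stands at 53.6 kcal/mol above the minimum at the reactant end of the path; C5-C1 is 1.50 Å long (bond order 0.90), N2-C7 is 1.48 Å long (0.96), C5-N2 is 2.33 Å long (0.09).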